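The groups on and next to the reacting atoms can be read directly from the reaction as drawn: `C/[N:4]=[CH:7]/[CH:3]=[C:6](/c1ccc(F)cc1)[O:9][C:2](C)=O>>C[N:4](/[CH:7]=[CH:3]\[C:6](c1ccc(F)cc1)=[O:9])[C:2](C)=O`. As drawn, from left to right, this step is a 1,5-shift of an acyl group from oxygen to nitrogen.

In the reactant, `C/[N:4]=[CH:7]/[CH:3]=[C:6](/c1ccc(F)cc1)[O:9][C:2](C)=O`, N4 is an imine nitrogen that carries a methyl group and a double bond to C7. C7 and C3 each carry one hydrogen and form the open chain between N4 and C6. C6 is doubly bonded to C3 and bears the para-fluorophenyl group and O9. O9 is the ester oxygen of an enol acetate: it links C6 to C2, the carbonyl carbon of the acetyl group, and C2 also bears a methyl group and the carbonyl oxygen. The drawing places C7 and O9 on the same side of the C3-C6 double bond.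

The product, `C[N:4](/[CH:7]=[CH:3]\[C:6](c1ccc(F)cc1)=[O:9])[C:2](C)=O`, is an amide at the nitrogen end and an aryl ketone at the other end. N4 now bears the methyl group, the acetyl group and C7, and O9 is the ketone oxygen on C6. The drawing places N4 and C6 on the same side of the C7-C3 double bond.

Between the two structures, N4-C2 forms and O9-C2 breaks, and C2 passes from O9 to N4. Along the chain, N4-C7 drops to a single bond, C7-C3 rises to a double bond, C3-C6 drops to a single bond, and C6-O9 rises to a double bond.

A barrier is counted from the reactant at its lowest located minimum; every structure stays as optimised in the gas phase; a solvent model changes the energy alone; every barrier here is an electronic energy at B3LYP-D3(BJ)/def2-SVP. This step has a barrier of 7.0 kcal/mol in the gas phase and one of 6.4 kcal/mol in a conductor-like polarizable continuum model of acetonitrile: a change of -0.6 kcal/mol. Taking the 155 counted steps of the class together, the median shift of the barrier is -1.8 kcal/mol; eight of ten lie between -2.9 kcal/mol and -0.5 kcal/mol; this step, itself counted, lies within that span. Where a further step of this class comes in, to get the barrier in the conductor-like model of acetonitrile, take 1.8 kcal/mol off the one in the gas phase; the margin on that is 1.3 kcal/mol, the farthest that the span runs from its median; what the margin covers is the shift's spread among the counted steps, not a model's error; more than half of the median shift is margin here (1.3 kcal/mol of 1.8 kcal/mol): the direction carries to a further step, the size much less so. With this step's own numbers the rule reads 7.0 kcal/mol less 1.8 kcal/mol, or 5.2 kcal/mol, beside 6.4 kcal/mol computed in the conductor-like model of acetonitrile, a distance of 1.2 kcal/mol, inside the margin; the barrier in the gas phase, left as it is, lies 0.6 kcal/mol from the value computed in the conductor-like model of acetonitrile: nearer than the rule's estimate.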